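`O=C(c1ccc([C:8]#[N+:3][S-:6])cc1)C(F)(F)F.[CH:4]#[CH:5]`

Two bonds have to be made on this board, C8-C4 and S6-C5. The pairs C8-N3 and C4-C5 are bonded on both sides of the arrow, so the drawing breaks nothing outright. Let us write the whole step out: `O=C(c1ccc([C:8]#[N+:3][S-:6])cc1)C(F)(F)F.[CH:4]#[CH:5]>>O=C(c1ccc(-[c:8]2[n:3][s:6][cH:5][cH:4]2)cc1)C(F)(F)F`. As drawn, from left to right, this step is a 1,3-dipolar cycloaddition of a nitrile sulfide to an alkyne.

Now we read the partners atom by atom. In `O=C(c1ccc([C:8]#[N+:3][S-:6])cc1)C(F)(F)F` a six-membered carbon ring carries two groups para to each other, a trifluoroacetyl group and a chain of three atoms. That chain is C8, N3, S6. C8 is joined to the carbon ring and triple-bonded to N3, N3 carries the formal plus charge, and S6 carries the formal minus charge. The other partner, `[CH:4]#[CH:5]`, is acetylene: C4 and C5, triple-bonded, with one hydrogen on each. C8 and S6, the two ends of the chain, are the atoms that take up the new bonds, C8 on C4 and S6 on C5.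

The product, `O=C(c1ccc(-[c:8]2[cH:4][cH:5][s:6][n:3]2)cc1)C(F)(F)F`, has a new five-membered ring with one nitrogen and one sulfur in it. Reading around that ring, C8 is bonded to N3 and C4, N3 to S6, S6 to C5, and C5 to C4. C8 keeps its link to the carbon ring, and C4 and C5 each keep their hydrogen.

Before we walk the path we agree on our terms. Barriers are counted from the complex of the two partners; unless something else is named they are given in electronic energy, in the gas phase, at B3LYP-D3(BJ)/def2-SVP. Bond orders are Wiberg bond orders in the IAO basis and charges are IAO charges.

Our eye goes to the two pairs that have to bond, C8 with C4 and S6 with C5: at 1% of the stretch of the path in which the bonds change the electronic energy at B3LYP-D3(BJ)/def2-SVP in the gas phase is 8.6 kcal/mol above the complex of the two partners, with C8-C4 at 2.59 Å (bond order 0.07), S6-C5 at 2.96 Å (0.08).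

How high is the barrier? The calculation gives a barrier of 12.2 kcal/mol in electronic energy above the complex of the two partners at B3LYP-D3(BJ)/def2-SVP in the gas phase. Beside it stands a barrier of 14.6 kcal/mol in electronic energy above the complex of the two partners at ωB97M-V/def2-TZVP//B3LYP-D3(BJ)/def2-SVP in the gas phase.

Where does the transition state lie? The transition state comes at 22% of the stretch of the path in which the bonds change. Judged by how far the bond changes have come, the transition state is early. The path runs in one stage.

What do C8-C4 and S6-C5 look like past the transition state? At 75% of the stretch of the path in which the bonds change the electronic energy at B3LYP-D3(BJ)/def2-SVP in the gas phase is 40.7 kcal/mol below the complex of the two partners, with C8-C4 at 1.54 Å (bond order 1.07), S6-C5 at 2.25 Å (0.92). The point at 75% of that stretch is not the path's end: its energy stands 37.2 kcal/mol above the minimum at the product end of the path. From end to end the path carries a -77.9 kcal/mol reaction energy in electronic energy between the minima at the two ends of the path at B3LYP-D3(BJ)/def2-SVP in the gas phase. B3LYP-D3(BJ)/def2-SVP puts this step's reaction energy too high: on the same geometries ωB97M-V/def2-TZVP gives -85.9 kcal/mol.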